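`C[C:6](=[CH2:5])[C:3](c1ccc([N+](=O)[O-])cc1)=[N+:8]=[N-:4]`

Start with what you can read off the drawing at the atoms that react. C3 carries a phenyl ring with a nitro group para to it, C6 carries a methyl group, and C5 is a bare methylene end. Here is the step, with those labels on it: `C[C:6](=[CH2:5])[C:3](c1ccc([N+](=O)[O-])cc1)=[N+:8]=[N-:4]>>C[C:6]1=[C:3](c2ccc([N+](=O)[O-])cc2)[N:8]=[N:4][CH2:5]1`. The step drawn here, read from left to right, is a 1,5-electrocyclisation of a vinyldiazo compound to a 3H-pyrazole.

What stands on the left? An open chain of five atoms runs from C5 through C6 and C3 to N8 and N4, with a carbon-carbon double bond at one end, joined by a single bond to the diazo group at the other. That diazo group is drawn with a plus charge on N8 and a minus charge on N4, its terminal nitrogen. What stands on the right? A neutral molecule built on a ring of five atoms: three carbons and two adjacent nitrogens. Which bond is new? C5-N4 forms, and it joins the two ends of the chain. Which bonds are gone? None: every pair of atoms bonded on the left is still bonded on the right. What you do see is double bonds drawn in new places. C5-C6 drops to a single bond. C6-C3 rises to a double bond. The double bond from the diazo carbon to its nitrogen is drawn single on the right. C5 is the one ring atom that bears hydrogens.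

Everything here is at B3LYP-D3(BJ)/def2-SVP in the gas phase, the geometries and harmonic frequencies too; throughout this class one molecule becomes another; each reaction energy is the difference between the reactant and the product, each at its lowest located minimum: what the product side has, less what the reactant side has; free energies are for ideal gases at 298.15 K, each species at 1 atm. The correction of this step is +1.7 kcal/mol: its reaction energy is -10.1 kcal/mol in electronic energy and -8.4 kcal/mol in free energy. By itself the entropy term is +1.2 kcal/mol: no molecule is gained or lost, so little free motion is traded for vibration or back; beside the entropy term stands +0.5 kcal/mol of zero-point energy and thermal enthalpy. Over 14,077 computed steps of every class in which one molecule becomes another (up to 26 non-hydrogen atoms), the corrections centre on a median of 0.0 kcal/mol, with four in five between -1.7 kcal/mol and +2.8 kcal/mol; so a step of no known class is estimated by its electronic reaction energy unchanged, with 2.8 kcal/mol as the margin. Within the class, over 97 counted steps, the correction has its median at +1.8 kcal/mol; +1.0 kcal/mol to +2.4 kcal/mol holds four of five; this step lies inside that range. With the class known, add 1.8 kcal/mol to a further step's electronic reaction energy to get the one in free energy, with a margin of 0.8 kcal/mol (how far that range reaches from its median); both margins are on the correction between the two kinds of energy, neither on the level's own error. This step by the coarser rule: -10.1 kcal/mol unchanged, against -8.4 kcal/mol from the calculation, a gap of 1.7 kcal/mol, inside that rule's margin of 2.8 kcal/mol. Worked with the class's median, -10.1 kcal/mol plus 1.8 kcal/mol comes to -8.3 kcal/mol, 0.1 kcal/mol from the computed -8.4 kcal/mol, inside the class's margin of 0.8 kcal/mol; the nearer estimate is the class's.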